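`c1coc([C:7]([CH:1]=[CH2:9])=[O:6])c1.C1C[CH:2]=[CH:5]O1`

C9-C2 and O6-C5: those are the two bonds you have to make, and you find their atoms in `c1coc([C:7]([CH:1]=[CH2:9])=[O:6])c1.C1C[CH:2]=[CH:5]O1>>c1coc([C:7]2=[CH:1][CH2:9][C@H:2]3CCO[C@H:5]3[O:6]2)c1`.

As drawn, from left to right, this step is a hetero-Diels-Alder reaction of a heterodiene with an alkene.

What is the first molecule? It is a ketone: C7 carries the carbonyl oxygen O6, a furan ring, and a vinyl group whose inner carbon is C1 and whose terminal methylene carbon is C9. You can read the heterodiene as the chain O6, C7, C1, C9. And the partner? It is a dihydrofuran, a five-membered cyclic ether whose one double bond joins C2 and C5. C5 bears the ring oxygen, and C2 bears a ring methylene group.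

What becomes of the double bonds? C7-O6 drops to a single bond, C1-C7 rises to a double bond, and C9-C1 drops to a single bond. C2-C5 drops to a single bond as well.

What is new in the product? You get a six-membered ring of O6, C7, C1, C9, C2 and C5, fused to the five-membered ether ring along C2-C5. C5 now bears two oxygens and C2 bears C9, and both are stereocentres.

The two barriers are taken from the separated molecules; one level serves throughout, B3LYP-D3(BJ)/def2-SVP in the gas phase, for geometries and harmonic frequencies too; in this class two molecules meet at the saddle point. The path computed for this step runs through the exo saddle point, though the endo one is lower in energy.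

Zero-point energy is what a molecule's vibrations keep at absolute zero; a barrier takes in its change from starting point to saddle point.

This step's barrier is 11.6 kcal/mol in electronic energy and 13.3 kcal/mol with zero-point energy: a correction of +1.7 kcal/mol.

Among 153 steps of this class the correction runs from +1.4 kcal/mol to +2.0 kcal/mol in four cases of five, with +1.7 kcal/mol as its median; the step told here lies inside that range.

With 1.7 kcal/mol added, the electronic barrier met the barrier with zero-point energy within 0.3 kcal/mol in at least four of five counted steps; the same serves for a further step of the class.

11.6 kcal/mol plus 1.7 kcal/mol makes 13.3 kcal/mol; computed: 13.3 kcal/mol; the gap, 0.0 kcal/mol, lies inside the margin.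

How often such an estimate holds was counted on some computed cases of the class; for further cases it may hold less often.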